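The forecaster thought of a four-atom unit on seeing `CC(C)[C:1](=[O:4])[CH:6]=[C:10]=[O:3].C[C:9]#[CH:2]>>CC(C)[c:1]1[o:4][cH:2][c:9](C)[c:10](=[O:3])[cH:6]1`: one molecule would offer the run from O4 through C1 and C6 to C10, and the other would offer C9 and C2. As drawn, from left to right, this step is a [4+2] cycloaddition of an alpha-oxoketene with an alkyne to a 4H-pyran-4-one. Partner A is `CC(C)[C:1](=[O:4])[CH:6]=[C:10]=[O:3]`, which bears C1, O3, O4, C6 and C10, and partner B is `[CH:2]#[C:9]C`, which bears C2 and C9.

Read the drawing plainly. Partner A has an isopropyl group on C1, and C1 carries O4 as a ketone. C6 links C1 to C10, and C10 is the central carbon of the ketene, with O3 on it. In partner B, C2 is the terminal alkyne carbon and C9 bears the methyl group. Two bonds form, C10-C9 and O4-C2. The product is drawn with a six-membered ring.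

The forecaster reasoned that the electrophilic character of partner A would sit almost entirely at C10. It reasoned, probably mistakenly, that C9 would be the better nucleophile of the two alkyne carbons; in propyne that is normally the terminal carbon, C2. It also reasoned that O4 would be a weak nucleophile toward an alkyne. It expected C10-C9 to be a partly formed bond at the transition state, and it expected O4-C2 to be still long there. The forecaster judged partner B a stiff alkyne without activation. It expected the barrier in free energy to combine a moderate electronic climb with an entropic penalty for joining two molecules into one. The forecaster concluded that the transition state should be central, with one bond partly formed and the other largely unformed.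

Now to the calculated structure. The transition state has a single imaginary frequency of 427i cm-1. Along the path the bonds change in one stage.

Take the carbon-carbon bond between the ketene carbon and the methyl-bearing alkyne carbon. There the optimised structure has C10-C9 measuring 2.13 Å at the transition state. The forecast of 2.05 Å for C10-C9 was 0.08 Å too short, which counts as a hit.

Across the ring, on the oxygen side, the same structure has O4-C2 measuring 2.19 Å. The forecast of 2.50 Å for O4-C2 was 0.31 Å too long. The finished ring has O4-C2 measuring 1.35 Å at the product end of the path and C10-C9 measuring 1.48 Å.

What does it cost to bring the two partners to this geometry? What follows is free energy (low modes after Grimme, 1 atm) at PBE0-D3(BJ)/def2-SVP on geometries from B3LYP-D3(BJ)/def2-SVP in the gas phase wherever nothing else is named, with each barrier counted from the separated molecules. Deforming each partner has its price: the electronic distortion energy of partner A at B3LYP-D3(BJ)/def2-SVP in the gas phase, 18.5 kcal/mol, is larger than that of partner B, 11.6 kcal/mol. Against that cost stands an electronic interaction energy of -12.9 kcal/mol between the two distorted partners at the transition state at B3LYP-D3(BJ)/def2-SVP in the gas phase. Electronic energy alone puts the step at a barrier of 17.3 kcal/mol in electronic energy above the separated molecules at B3LYP-D3(BJ)/def2-SVP in the gas phase. In the terms a chemist cares about, the step has to clear a barrier of 29.6 kcal/mol in free energy (low modes after Grimme, 1 atm) above the separated molecules at PBE0-D3(BJ)/def2-SVP//B3LYP-D3(BJ)/def2-SVP in the gas phase. The blind forecast of 30.0 kcal/mol for the barrier in free energy (low modes after Grimme, 1 atm) above the separated molecules at PBE0-D3(BJ)/def2-SVP//B3LYP-D3(BJ)/def2-SVP in the gas phase was 0.4 kcal/mol too high, which counts as a hit.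

Once over the top, the step runs on to the product, with a reaction energy in free energy (low modes after Grimme, 1 atm) between the separate, relaxed molecules of the two sides at PBE0-D3(BJ)/def2-SVP//B3LYP-D3(BJ)/def2-SVP in the gas phase that comes to -51.7 kcal/mol.

Which way does charge move between the two molecules? Start with the orbitals. Partner A brings the HOMO of partner A at -6.9 eV at B3LYP-D3(BJ)/def2-SVP and the LUMO of partner A at -1.6 eV at B3LYP-D3(BJ)/def2-SVP. Partner B brings the HOMO of partner B at -7.3 eV at B3LYP-D3(BJ)/def2-SVP and the LUMO of partner B at 1.3 eV at B3LYP-D3(BJ)/def2-SVP. Across the pair, the gap from the HOMO of partner B to the LUMO of partner A at B3LYP-D3(BJ)/def2-SVP, 5.7 eV, is smaller than the gap from the HOMO of partner A to the LUMO of partner B at B3LYP-D3(BJ)/def2-SVP, 8.2 eV.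

Now the charges themselves. Bond orders are Wiberg bond orders in the IAO basis and charges are IAO charges, at B3LYP-D3(BJ)/def2-SVP. Partner A has taken up 0.15 e of charge at the transition state, and partner B has given up 0.15 e of charge at the transition state. Then the alkyne carbons, one at a time. The path opens with C2 with a charge of -0.25 e at the reactant end of the path, and the saddle point has C2 with a charge of -0.07 e at the transition state. The other alkyne carbon opens as C9 with a charge of -0.03 e at the reactant end of the path, and the saddle point has C9 with a charge of -0.08 e at the transition state.

How far have the bonds come? The two new links show a C10-C9 bond order of 0.31 and an O4-C2 bond order of 0.20. Inside partner A, the same structure has a C1-C6 bond order of 1.21, a C6-C10 bond order of 1.45 and an O4-C1 bond order of 1.62. The ketene carbonyl stands at a C10-O3 bond order of 1.93, and the alkyne stands at a C2-C9 bond order of 2.47.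

Put as progress, C10-C9 has covered 30% of the way to its product bond order, and O4-C2 has covered 17% of the way to its product bond order. On average the two forming bonds stand at 24% of their change in bond order. The calculation also assigns a synchronicity of 0.73 at the transition state. As for the motion over the top, of the stretching of the two forming bonds in the imaginary mode, C10-C9 makes up 75%. The blind forecast that the transition state would be central does not hold: this is an early transition state. With the geometries unchanged, a better level, ωB97M-V/def2-TZVP, gives this step an electronic barrier of 25.3 kcal/mol. For steps of this kind ωB97M-V/def2-TZVP puts the reaction energy about 13 kcal/mol higher than PBE0-D3(BJ)/def2-SVP does, which would make it about -39 kcal/mol in free energy for this step.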